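Take nothing on trust, and begin where every bond is still as drawn, at the reactant end of the path: `c1coc(-[c:4]2[c:12]([O:5][CH2:6][CH:3]=[CH2:2])[cH:10]c[cH:9][cH:7]2)n1>>C1=[CH:10][C:12](=[O:5])[C@@:4](c2ncco2)([CH2:2][CH:3]=[CH2:6])[CH:7]=[CH:9]1`. As drawn, from left to right, this step is a Claisen-type [3,3]-sigmatropic rearrangement of an allyl vinyl or allyl aryl ether, sulfide or amine. A benzene ring carries two neighbouring substituents. C12 bears O5, and O5 carries the allyl chain C6, C3, C2, with its double bond between C3 and C2. C4, the ring neighbour of C12, bears the oxazole ring through a carbon-carbon bond. On the right side, C4 holds both the oxazole ring and an allyl chain, attached through C2, with the double bond between C3 and C6. The six-membered carbon ring has become a cyclohexadienone, and O5 is its carbonyl oxygen. So the drawing demands this much: C4-C2 forms, O5-C6 breaks, C12-O5 rises to a double bond, C6-C3 rises to a double bond, and C3-C2 drops to a single bond.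

Height and sequence lie outside the drawing; for those the calculation has to speak, on stated terms. What follows is electronic energy at B3LYP-D3(BJ)/def2-SVP in the gas phase, with each barrier counted from the minimum at the reactant end of the path, wherever nothing else is named. For the bonds, the bond orders are of Wiberg's kind, in the IAO basis and the charges are IAO charges.

On the climb, how do O5-C6 and C4-C2 stand? At 26% of the stretch of the path in which the bonds change, the electronic energy at B3LYP-D3(BJ)/def2-SVP in the gas phase is 28.4 kcal/mol above the minimum at the reactant end of the path, with C4-C2 at 2.64 Å (bond order 0.08), O5-C6 at 1.94 Å (0.53).

Where, then, does the transition state lie? The transition state comes at 59% of the stretch of the path in which the bonds change. How far have the bond changes come by that point? Judged by how far the bond changes have come at the transition state, 59% on average (under 40% early, over 60% late), the transition state is central; the per cent of the stretch says where it lies on the way, which is another measure. And how high is it? The calculation gives a barrier of 35.6 kcal/mol in electronic energy above the minimum at the reactant end of the path at B3LYP-D3(BJ)/def2-SVP in the gas phase. Beside it stands a barrier of 42.8 kcal/mol in electronic energy above the minimum at the reactant end of the path at ωB97M-V/def2-TZVP//B3LYP-D3(BJ)/def2-SVP in the gas phase. At this saddle point, the optimised structure has C12, O5, C6, C3, C2 and C4 in a boat.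

Which of the two, O5-C6 or C4-C2, is further along there? At the transition state, O5-C6 is further along than C4-C2. Do the two bonds change together or one after the other? Along the path C4-C2 lags behind O5-C6. By what margin? O5-C6 has made half of its change by 31% of the stretch of the path in which the bonds change, and C4-C2 has made half of its change by 69% of that stretch. The path runs in one stage.

Past the saddle point, what remains of O5-C6, and how short is C4-C2? At 96% of the stretch of the path in which the bonds change, the electronic energy at B3LYP-D3(BJ)/def2-SVP in the gas phase is 26.9 kcal/mol above the minimum at the reactant end of the path, with C4-C2 at 1.74 Å (bond order 0.80), O5-C6 at 2.68 Å (0.02). From the point at 96% of that stretch the energy has 10.8 kcal/mol yet to fall to the minimum at the product end of the path. The step carries a reaction energy of 16.1 kcal/mol in electronic energy between the minima at the two ends of the path at B3LYP-D3(BJ)/def2-SVP in the gas phase.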